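Look at the drawing before any number. In `CC[N:8]=[N+:6]=[N-:9].Brc1ccc([C:5]#[CH:4])cc1>>CC[n:8]1[n:6][n:9][cH:4][c:5]1-c1ccc(Br)cc1` the ethyl group sits on N8, N9 is the bare end of the azide, and N6 stands between them. On the alkyne, C4 carries just a hydrogen and C5 carries the group that changes, here 4-bromophenyl. Two bonds form, N8-C5 and N9-C4. The product as drawn has a five-membered ring holding N8, N6, N9, C4 and C5, with the ethyl group and the varied group on neighbouring ring atoms. All twelve members share this azide, `CCN=[N+]=[N-]`, and this way round of joining; what differs is the group on C5.

That group is bonded directly to C5 in every member, so I sort the twelve by what stands there. Isobutyl is alone in its class, with a methylene carbon on C5. Three members put a five-membered ring on C5: 3-furyl, 2-furyl and oxazol-2-yl. In 2-furyl the ring carbon on C5 is bonded to the ring oxygen. In oxazol-2-yl that carbon has the ring oxygen on one side and the ring nitrogen on the other. In 3-furyl that carbon has no bond to oxygen. The other eight put a benzene ring on C5. Its substituents stand para in 4-bromophenyl and 4-chlorophenyl, meta in 3-fluorophenyl, 3-nitrophenyl, 3-cyanophenyl and 3,5-difluorophenyl, ortho in 2-fluorophenyl, and on every free ring position in pentafluorophenyl.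

How high is the climb for each kind of group, and what else changes along with it? Here the level is ωB97M-V/def2-TZVP//B3LYP-D3(BJ)/def2-SVP in the gas phase, energies are told in electronic energy and a barrier is measured from the separated molecules, save where something else is named. The lowest barrier in electronic energy above the separated molecules at ωB97M-V/def2-TZVP//B3LYP-D3(BJ)/def2-SVP in the gas phase in the series is 15.6 kcal/mol, for the oxazol-2-yl member. For the chain set beside a benzene ring, the barrier in electronic energy above the separated molecules at ωB97M-V/def2-TZVP//B3LYP-D3(BJ)/def2-SVP in the gas phase for the isobutyl member, 19.9 kcal/mol, is higher than that for the 4-bromophenyl member, 18.2 kcal/mol. The two furyl rings differ in where the oxygen stands, and the barrier in electronic energy above the separated molecules at ωB97M-V/def2-TZVP//B3LYP-D3(BJ)/def2-SVP in the gas phase for the 3-furyl member, 19.1 kcal/mol, is higher than that for the 2-furyl member, 18.0 kcal/mol. Among the meta rings, the barrier in electronic energy above the separated molecules at ωB97M-V/def2-TZVP//B3LYP-D3(BJ)/def2-SVP in the gas phase for the 3-fluorophenyl member, 18.0 kcal/mol, and that for the 3-nitrophenyl member, 17.8 kcal/mol, are about the same. Across a para ring and a meta ring, the barrier in electronic energy above the separated molecules at ωB97M-V/def2-TZVP//B3LYP-D3(BJ)/def2-SVP in the gas phase for the 4-chlorophenyl member, 18.3 kcal/mol, and that for the 3-cyanophenyl member, 17.9 kcal/mol, are about the same. For the two rings with several fluorines, the barrier in electronic energy above the separated molecules at ωB97M-V/def2-TZVP//B3LYP-D3(BJ)/def2-SVP in the gas phase for the pentafluorophenyl member, 17.7 kcal/mol, and that for the 3,5-difluorophenyl member, 17.8 kcal/mol, are about the same. The ring with one ortho fluorine comes with an 18.2 kcal/mol barrier in electronic energy above the separated molecules at ωB97M-V/def2-TZVP//B3LYP-D3(BJ)/def2-SVP in the gas phase for the 2-fluorophenyl member. Over all twelve, the calculation finds a range of 4.3 kcal/mol between the lowest and the highest value of the barrier in electronic energy above the separated molecules at ωB97M-V/def2-TZVP//B3LYP-D3(BJ)/def2-SVP in the gas phase in the series.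

What about the energy released on making the ring? Among the five-membered rings on C5, the calculation has a reaction energy for the oxazol-2-yl member of -80.4 kcal/mol in electronic energy between the separate, relaxed molecules of the two sides at ωB97M-V/def2-TZVP//B3LYP-D3(BJ)/def2-SVP in the gas phase. Beside it stands a reaction energy for the 2-furyl member of -76.0 kcal/mol in electronic energy between the separate, relaxed molecules of the two sides at ωB97M-V/def2-TZVP//B3LYP-D3(BJ)/def2-SVP in the gas phase. Then comes a reaction energy for the 3-furyl member of -74.5 kcal/mol in electronic energy between the separate, relaxed molecules of the two sides at ωB97M-V/def2-TZVP//B3LYP-D3(BJ)/def2-SVP in the gas phase. A benzene ring example is a reaction energy for the 4-bromophenyl member of -74.3 kcal/mol in electronic energy between the separate, relaxed molecules of the two sides at ωB97M-V/def2-TZVP//B3LYP-D3(BJ)/def2-SVP in the gas phase. The chain has a reaction energy for the isobutyl member of -75.1 kcal/mol in electronic energy between the separate, relaxed molecules of the two sides at ωB97M-V/def2-TZVP//B3LYP-D3(BJ)/def2-SVP in the gas phase.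

Next, the saddle point itself. By bond order is meant the Wiberg bond order in the IAO basis, by charge the IAO charge, at B3LYP-D3(BJ)/def2-SVP. How evenly do N8-C5 and N9-C4 close? N9-C4 at the transition state of the oxazol-2-yl member, 2.16 Å, is shorter than N8-C5, 2.20 Å, and at the transition state of the oxazol-2-yl member, N9-C4 and N8-C5 are about equally far along. With the 2-furyl ring, N8-C5 at the transition state of the 2-furyl member, 2.26 Å, is longer than N9-C4, 2.11 Å, and at the transition state of the 2-furyl member, N9-C4 and N8-C5 are about equally far along. With the chain, N9-C4 at the transition state of the isobutyl member, 2.15 Å, is shorter than N8-C5, 2.22 Å, and N9-C4 and N8-C5 are about equally far along at the transition state of the isobutyl member.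

What charge does C4, the carbon with the hydrogen, carry from one member to another? The optimised structures have C4 with a charge of -0.24 e at the transition state of the isobutyl member, C4 with a charge of -0.19 e at the transition state of the oxazol-2-yl member and C4 with a charge of -0.18 e at the transition state of the pentafluorophenyl member.

Where on the path does this saddle point stand? The transition state is early in all twelve members.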